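The bonds to make and break in `C1CC12C[O:1][CH2:4]2>>C1CC12C[O+:1]=[C-:4]2.[H][H]`: H4a-H4b forms, C4-H4a breaks, C4-H4b breaks. A hydrogen-hydrogen bond forms, two carbon-hydrogen bonds break and a carbon-oxygen single bond becomes a double bond: this step and the other members of its class, steps that start from one molecule, taken from two public data sets and computed anew, share this pattern of bonds. In the steps of one class the same bonds change and the same ones share an atom; the members have at most 8 non-hydrogen atoms.

The reactant is a spiro compound: a three-membered carbon ring and a four-membered oxetane ring share one carbon. In the oxetane ring, O1 stands between C4 and an unlabelled methylene carbon, and C4 is bonded to the shared carbon. C4 is itself a methylene carbon, with its four bonds going to O1, the shared carbon, H4b and H4a. O1 carries two single bonds and no formal charge. H4b and H4a both stand on C4, so the new bond joins two hydrogens of one carbon. At the saddle point, C4, H4b and H4a form a three-membered ring, with O1 outside it. H4b and H4a make up molecular hydrogen, the second product. New in the other product: C4 bears no hydrogen, C4-O1 rises to a double bond, C4 carries a formal negative charge and O1 a formal positive charge.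

The two barriers are taken from the minimum at the reactant end of the path; one level serves throughout, B3LYP-D3(BJ)/def2-SVP in the gas phase, for geometries and harmonic frequencies too; in this class one molecule passes through the saddle point. A barrier with zero-point energy is the electronic barrier plus the change in the energy that vibrations retain at absolute zero. The electronic barrier of this step, 85.4 kcal/mol, becomes 79.0 kcal/mol with zero-point energy: the correction amounts to -6.4 kcal/mol. The class is counted over 64 steps: their median correction is -6.6 kcal/mol, and four in five of them fall between -7.0 kcal/mol and -6.3 kcal/mol; the step told here lies inside that range. For a further step of the class: its electronic barrier less 6.6 kcal/mol, margin 0.4 kcal/mol: enough in at least four of five counted steps. Here: 85.4 kcal/mol less 6.6 kcal/mol leaves 78.8 kcal/mol, against 79.0 kcal/mol computed: 0.2 kcal/mol apart, inside the margin.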